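`[CH:6]#[N+:3][NH-:5].COC(=O)[CH:2]=[C:7](C)C>>COC(=O)[C@@H:2]1[CH:6]=[N:3][NH:5][C:7]1(C)C`

`[CH:6]#[N+:3][NH-:5].C[C:7](C)=[CH:2]C=O>>C[C:7]1(C)[NH:5][N:3]=[CH:6][C@@H:2]1C=O`

As drawn, from left to right, either reaction is a 1,3-dipolar cycloaddition of a nitrile imine to an alkene.

One group is the whole change: on C2, the methoxycarbonyl member carries an ester group and the formyl member an aldehyde group. The partner is the same in both reactions, the parent nitrile imine. It is a three-atom chain: C6 bears one hydrogen and is triple-bonded to the positively charged N3, and N3 is joined to N5, the negatively charged nitrogen, which bears one hydrogen of its own. In the alkene, C2-C7 is the double bond. C2 has one hydrogen plus the varied group, and C7 has two methyl groups.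

Reading the drawings for both members: two bonds form, C6-C2 and N5-C7. No bond breaks outright. C2-C7 drops to a single bond, and C6-N3 goes from triple to double. The varied group sits directly on a reacting atom, C2, which gains a bond.

Each product is a five-membered ring of C2, C6, N3, N5 and C7. N5 keeps its hydrogen, C7 keeps both methyl groups, and C2 is a stereocentre holding the ester group in the methoxycarbonyl member and the aldehyde group in the formyl member.

For either member a barrier is the height above the separated molecules; both levels are asked on one set of geometries, optimised at B3LYP-D3(BJ)/def2-SVP; at 1.0 kcal/mol or less a gap counts as too close to call; electronic energy and the gas phase hold for every barrier here. At M06-2X/def2-TZVP, the methoxycarbonyl member has a barrier of 8.4 kcal/mol and the formyl member one of 7.3 kcal/mol; between the two lies a gap of 1.1 kcal/mol, the formyl member being the lower. For the methoxycarbonyl member the barrier at ωB97M-V/def2-TZVP is 7.0 kcal/mol, for the formyl member it is 6.2 kcal/mol; the gap, 0.8 kcal/mol, is too close to call. The barriers move by -1.4 kcal/mol for the methoxycarbonyl member and by -1.1 kcal/mol for the formyl member between M06-2X/def2-TZVP and ωB97M-V/def2-TZVP; the gap between the two, counted as the formyl member's barrier less the methoxycarbonyl member's, changes from -1.1 kcal/mol to -0.8 kcal/mol, by 0.3 kcal/mol. Across 115 counted pairs of 134 reactions in this class, barriers move by 1.4 kcal/mol in the median, gaps by 0.2 kcal/mol, each taken without its sign; in eight of ten pairs the gap moves by 0.4 kcal/mol at most; 83 of the pairs have a gap that is called at M06-2X/def2-TZVP: at ωB97M-V/def2-TZVP the order is kept in 81 of these, turned round in none and too close to call in 2; the count does not hold this pair. Turning to a further pair of the class, the estimate of the gap at ωB97M-V/def2-TZVP is the gap at M06-2X/def2-TZVP, to within 0.4 kcal/mol in eight cases of ten; a single barrier is another matter: its median move, 1.4 kcal/mol, is at least twice the gap's, 0.2 kcal/mol; the 0.4 kcal/mol comes from the spread of the gaps' moves and holds nothing of the error of either level. This pair's gap moves by 0.3 kcal/mol, within the 0.4 kcal/mol that eight of ten keep; the pair's order, called at M06-2X/def2-TZVP, comes too close to call at ωB97M-V/def2-TZVP.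

How often such an estimate holds was counted on some computed cases of the class; for further cases it may hold less often.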